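`N#C[C:7]([O:6][CH2:4][CH:5]=[CH2:9])=[S:1]`

For later, on what "the barrier" means. The ring in which the bonds change has six atoms, S1, C7, O6, C4, C5 and C9, in the step `N#C[C:7]([O:6][CH2:4][CH:5]=[CH2:9])=[S:1]>>N#C[C:7](=[O:6])[S:1][CH2:9][CH:5]=[CH2:4]`. C7 carries the cyano group, which stays outside the ring. O6 holds the three-carbon chain through C4, and C9 is the other end of that chain, double-bonded to C5. Reading across the arrow, S1-C9 forms and O6-C4 breaks. C7-O6 rises to a double bond and S1-C7 drops to a single bond. In the chain, C4-C5 rises to a double bond and C5-C9 drops to a single bond. The chain ends up on sulfur through its other end, and C7 keeps oxygen as its double-bonded partner. At the saddle point the ring is a chair.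

As drawn, from left to right, this step is a concerted [3,3] rearrangement of an O-allylic thiono compound to the S-allylic thiolo compound.

What is open: how high does this one saddle point stand, from which starting point is that height counted, and how far does the number move between levels of theory?

Unless something else is named, an energy here is an electronic energy at ωB97M-V/def2-TZVP on geometries from B3LYP-D3(BJ)/def2-SVP in the gas phase, and a barrier is counted from the reactant at its lowest located minimum. On that count, the calculation finds a 29.9 kcal/mol barrier in electronic energy above the reactant at its lowest located minimum at ωB97M-V/def2-TZVP//B3LYP-D3(BJ)/def2-SVP in the gas phase. Is there a second starting point for the count? The same saddle point also carries a 26.2 kcal/mol barrier in electronic energy above the minimum at the reactant end of the path at ωB97M-V/def2-TZVP//B3LYP-D3(BJ)/def2-SVP in the gas phase.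

Now the level of theory, with the geometries left alone. The barrier in electronic energy above the reactant at its lowest located minimum in the gas phase, always with the saddle point and the minima on both sides as optimised at B3LYP-D3(BJ)/def2-SVP, comes to 25.9 kcal/mol at B3LYP-D3(BJ)/def2-SVP, 28.8 kcal/mol at PBE0-D3(BJ)/def2-SVP, 27.3 kcal/mol at PBE0-D3(BJ)/def2-TZVP and 29.9 kcal/mol at ωB97M-V/def2-TZVP. Each of the other levels can be set against the level that made the geometries. Going from B3LYP-D3(BJ)/def2-SVP to PBE0-D3(BJ)/def2-SVP//B3LYP-D3(BJ)/def2-SVP, in electronic energy in the gas phase, raises the barrier, counted from the reactant at its lowest located minimum, by 2.9 kcal/mol. For the other basis set, going from B3LYP-D3(BJ)/def2-SVP to PBE0-D3(BJ)/def2-TZVP//B3LYP-D3(BJ)/def2-SVP, in electronic energy in the gas phase, raises the barrier, counted from the reactant at its lowest located minimum, by 1.4 kcal/mol.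

Where does the step lead? The product is `C=CCSC(=O)C#N`. The step ends with a reaction energy in electronic energy between the minima at the two ends of the path at B3LYP-D3(BJ)/def2-SVP in the gas phase that comes to -13.6 kcal/mol. The calculation also has a reaction energy in electronic energy between the minima at the two ends of the path at ωB97M-V/def2-TZVP//B3LYP-D3(BJ)/def2-SVP in the gas phase that comes to -15.2 kcal/mol.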